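Two bonds to track in `CN(C)C(=O)c1ccc[n:9]c1.CO[CH2:7][Br:8]>>CO[CH2:7][n+:9]1cccc(C(=O)N(C)C)c1.[Br-:8]`: N9-C7 forms and C7-Br8 breaks. The step drawn here, read from left to right, is a Menshutkin-type alkylation of an azine at nitrogen by an alkyl halide. N9 is the ring nitrogen of `CN(C)C(=O)c1ccc[n:9]c1`, a ring of six atoms that also carries a dimethylamide group. C7 is the methylene carbon of `CO[CH2:7][Br:8]`, bonded to the methoxy oxygen, two hydrogens and Br8. Neither molecule has a formal charge as drawn. Out come the cation `CO[CH2:7][n+:9]1cccc(C(=O)N(C)C)c1`, with a formal plus charge on N9, and `[Br-:8]`. C7 keeps its oxygen and its two hydrogens on both sides; its fourth partner changes from Br8 to N9. The dimethylamide group and the ring carbons are spectators as drawn, and none of their bonds changes.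

So what do I need to pin down? How high is the saddle point between these two ends? Is that height one number, or does it change with the kind of energy quoted? And what lies at the other end of the path?

For the conventions, what follows is electronic energy at ωB97M-V/def2-TZVP on geometries from B3LYP-D3(BJ)/ma-def2-SVP (with p functions on hydrogen) in a conductor-like polarizable continuum model of acetonitrile wherever nothing else is named, with each barrier counted from the separated molecules; the geometries were optimised in that medium too. The saddle point of this step has a barrier of 5.2 kcal/mol in electronic energy above the separated molecules at ωB97M-V/def2-TZVP//B3LYP-D3(BJ)/ma-def2-SVP (with p functions on hydrogen) in a conductor-like polarizable continuum model of acetonitrile. That is my starting rung, and now I go up the ladder of energy kinds one term at a time. With zero-point energy included, the step has a barrier of 5.4 kcal/mol in electronic energy with zero-point energy above the separated molecules at ωB97M-V/def2-TZVP//B3LYP-D3(BJ)/ma-def2-SVP (with p functions on hydrogen) in a conductor-like polarizable continuum model of acetonitrile. Enthalpy is the next term, and the step then has a barrier of 5.9 kcal/mol in enthalpy above the separated molecules at ωB97M-V/def2-TZVP//B3LYP-D3(BJ)/ma-def2-SVP (with p functions on hydrogen) in a conductor-like polarizable continuum model of acetonitrile.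

The free energy of activation is the difference in Gibbs free energy between the transition state and the separated molecules at a given temperature and standard state, the quantity that transition state theory puts into the rate. The calculation arrives at a barrier of 15.1 kcal/mol in free energy (harmonic, 1 atm) above the separated molecules at ωB97M-V/def2-TZVP//B3LYP-D3(BJ)/ma-def2-SVP (with p functions on hydrogen) in a conductor-like polarizable continuum model of acetonitrile. Seen as a shift, going from electronic energy to free energy (harmonic, 1 atm) at B3LYP-D3(BJ)/ma-def2-SVP (with p functions on hydrogen) in a conductor-like polarizable continuum model of acetonitrile raises the barrier, counted from the separated molecules, by 9.9 kcal/mol. The treatment of low modes is the next switch, and the step then has a barrier of 17.4 kcal/mol in free energy (low modes after Grimme, 1 atm) above the separated molecules at ωB97M-V/def2-TZVP//B3LYP-D3(BJ)/ma-def2-SVP (with p functions on hydrogen) in a conductor-like polarizable continuum model of acetonitrile.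

The standard state is the last switch on the ladder. Under the harmonic treatment, the other standard state gives a barrier of 13.2 kcal/mol in free energy (harmonic, 1 M) above the separated molecules at ωB97M-V/def2-TZVP//B3LYP-D3(BJ)/ma-def2-SVP (with p functions on hydrogen) in a conductor-like polarizable continuum model of acetonitrile. With low modes after Grimme, that same standard state gives a barrier of 15.6 kcal/mol in free energy (low modes after Grimme, 1 M) above the separated molecules at ωB97M-V/def2-TZVP//B3LYP-D3(BJ)/ma-def2-SVP (with p functions on hydrogen) in a conductor-like polarizable continuum model of acetonitrile.

That leaves the other end of the path, with N9-C7 made and Br8 gone as bromide.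

The calculation finds a reaction energy in electronic energy between the minima at the two ends of the path at B3LYP-D3(BJ)/ma-def2-SVP (with p functions on hydrogen) in a conductor-like polarizable continuum model of acetonitrile that comes to -18.6 kcal/mol. The step has a reaction energy in electronic energy between the minima at the two ends of the path at ωB97M-V/def2-TZVP//B3LYP-D3(BJ)/ma-def2-SVP (with p functions on hydrogen) in a conductor-like polarizable continuum model of acetonitrile that comes to -16.2 kcal/mol.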